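`C[C@H]1[C@H](C(F)(F)F)[C@@H:9]2[CH:6]=[CH:8][C@H:3]1[C:7](=O)[O:1]2>>O=[C:7]=[O:1].C[C@H]1[C@H](C(F)(F)F)[CH:9]=[CH:6][CH:8]=[CH:3]1`

`C[C@@H]1[C@@H](C)[C@H:9]2[CH:6]=[CH:8][C@@H:3]1[C:7](=O)[O:1]2>>O=[C:7]=[O:1].C[C@@H]1[C@@H](C)[CH:9]=[CH:6][CH:8]=[CH:3]1`

As drawn, from left to right, either reaction is a retro-Diels-Alder loss of carbon dioxide from the bicyclic adduct of a 2-pyrone and an alkene.

One group separates these two compounds: the trifluoromethyl member has a trifluoromethyl group on a ring carbon where the methyl member has a methyl group. As a bench chemist, I start with the skeleton they share. Each starting material is a bridged cyclic ester built on a six-membered carbon ring. That ring holds one double bond, between C6 and C8. A two-atom bridge, C7 and O1, spans C3 and C9, and C7 is the carbonyl carbon of the ester. The changed group sits on an unlabelled ring carbon bonded to C9, right next to a reacting atom, and is not on one itself. The neighbouring unlabelled ring carbon, bonded to C3, carries a methyl group in both members. The same bonds change in both reactions. C3-C7 and C9-O1 break, and no new bond forms between separate atoms. C3-C8 rises to a double bond, C6-C9 rises to a double bond, and C8-C6 drops to a single bond. O1-C7 rises to a double bond. The bridge leaves as carbon dioxide, and a six-membered ring diene remains, still carrying both of its substituents.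

Which barrier is the lower is said only for gaps over 1.0 kcal/mol; both members' barriers are counted from the reactant at its lowest located minimum; no structure is optimised anew in the solvent model: the geometries are the gas-phase ones; the barriers are given in electronic energy, all of them at B3LYP-D3(BJ)/def2-SVP.

In the gas phase one finds a barrier of 32.5 kcal/mol for the trifluoromethyl member and of 31.8 kcal/mol for the methyl member; with 0.7 kcal/mol between the two, the barriers are too close to call.

The barriers in a conductor-like polarizable continuum model of acetonitrile are 30.9 kcal/mol for the trifluoromethyl member and 29.5 kcal/mol for the methyl member: the methyl member has the lower barrier, by 1.4 kcal/mol.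

The trifluoromethyl member's barrier moves by -1.6 kcal/mol from the gas phase to the conductor-like model of acetonitrile, the methyl member's by -2.3 kcal/mol; taken as the methyl member's barrier less the trifluoromethyl member's, the gap is -0.7 kcal/mol in the gas phase and -1.4 kcal/mol in the conductor-like model of acetonitrile, a move of 0.7 kcal/mol.

For the 115 pairs counted in this class, which 117 reactions make up, 2.1 kcal/mol is the median size of a barrier's move and 0.3 kcal/mol that of a gap's; eight of ten gaps move by 0.5 kcal/mol or less; 26 of the pairs have a gap that is called in the gas phase: in the conductor-like model of acetonitrile the order is kept in 23 of these, turned round in none and too close to call in 3; this pair is among those counted.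

When a further pair of the class is taken up, the gap in the conductor-like model of acetonitrile is usually found within 0.5 kcal/mol of the gap in the gas phase; a barrier by itself moves by 2.1 kcal/mol in the median, at least twice as far as a gap (0.3 kcal/mol); none of these numbers says how accurate the continuum model is.

With 0.7 kcal/mol, the move of this pair's gap lies beyond the allowance of 0.5 kcal/mol; in the gas phase the two are too close to call; in the conductor-like model of acetonitrile the methyl member has the lower barrier.

How often such an estimate holds was counted on some computed cases of the class; for further cases it may hold less often.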